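`O=c1o[cH:8][cH:7][cH:5][c:4]1C(F)(F)F.c1coc([C:9]#[CH:2])c1>>O=C1O[C@@H:8]2[CH:7]=[CH:5][C@@:4]1(C(F)(F)F)[CH:2]=[C:9]2c1ccco1`

`O=c1o[cH:8][cH:7][cH:5][c:4]1C(F)(F)F.[CH:2]#[CH:9]>>O=C1O[C@H:8]2[CH:7]=[CH:5][C@:4]1(C(F)(F)F)[CH:2]=[CH:9]2`

One class holds both reactions shown: taken from left to right as drawn, either one is a Diels-Alder reaction of a 2-pyrone with an alkyne.

One group separates the two reactions: the alkyne carbon C9 bears a 2-furyl group in the 2-furyl member and a hydrogen in the hydrogen member. The same pyrone stands on the left-hand side of both, with the ring oxygen on C8 and the carbonyl carbon on C4, which also bears a trifluoromethyl group. Beside it stands the alkyne, with C2 and C9 joined by a triple bond and a hydrogen on C2. The right-hand side of each member is one bridged molecule. It has two bonds that the left-hand side lacks, C4-C2 and C8-C9. They close a new ring of six carbon atoms, and the ester link of the old pyrone spans that ring. No two bonded atoms are parted in either member; what is gone is multiple bonding. C4-C5 drops to a single bond, and so does C7-C8. C5-C7 rises to a double bond. C2-C9 drops to a double bond. The changed group sits directly on C9, an atom whose bonds change, on both sides of the reaction. On the left it stands at one end of the triple bond. On the right it stands on a carbon of the new double bond, next to C8, the bridgehead that carries the ring oxygen.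

The same structures, those optimised at B3LYP-D3(BJ)/def2-SVP, are used at both levels; for both members the reaction energy is taken between the separate, relaxed molecules of the two sides, right-hand side less left-hand side; the four reaction energies are electronic energies, computed for the gas phase; which member has the lower, that is the more negative, reaction energy is said only for differences above 1.0 kcal/mol.

For the reaction energy at B3LYP/def2-SVP the calculation returns -31.1 kcal/mol for the 2-furyl member and -31.8 kcal/mol for the hydrogen member; the two differ by 0.7 kcal/mol: too close to call.

The 2-furyl member's reaction energy at B3LYP-D3(BJ)/def2-SVP amounts to -40.2 kcal/mol, the hydrogen member's to -38.8 kcal/mol; the difference comes to 1.4 kcal/mol, and the lower value belongs to the 2-furyl member.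

The hydrogen member's reaction energy less the 2-furyl member's equals the energy of an exchange on paper, in which the hydrogen member's reaction runs forwards and the 2-furyl member's backwards.

Between B3LYP/def2-SVP and B3LYP-D3(BJ)/def2-SVP the shifts in reaction energy are -9.1 kcal/mol for the 2-furyl member, -7.0 kcal/mol for the hydrogen member; the difference reads -0.7 kcal/mol at B3LYP/def2-SVP and +1.4 kcal/mol at B3LYP-D3(BJ)/def2-SVP and so changes by 2.1 kcal/mol.

From 315 reactions of this class 533 pairs were formed and counted: a reaction energy shifts by 8.9 kcal/mol in the median, a difference by 1.1 kcal/mol (sizes only); eight in ten differences change by 2.3 kcal/mol at most; ranking is possible at B3LYP/def2-SVP for 419 pairs: at B3LYP-D3(BJ)/def2-SVP the ranking comes out the same in 364, opposite in 4, too close to call in 51; the pairs counted for the class include this pair.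

For one more pair from the class, the difference at B3LYP-D3(BJ)/def2-SVP can be put equal to the one at B3LYP/def2-SVP, a rule that is off by 2.3 kcal/mol or less eight times out of ten; the ranking is kept in 364 of 419 ranked pairs; one reaction energy alone shifts by 8.9 kcal/mol in the median, at least double the 1.1 kcal/mol of a difference; whether either level is right in itself, these counts do not say.

In this pair the difference changes by 2.1 kcal/mol, within the rule's 2.3 kcal/mol; no ranking can be given at B3LYP/def2-SVP; at B3LYP-D3(BJ)/def2-SVP the 2-furyl member is the lower.

How often such an estimate holds was counted on some computed cases of the class; for further cases it may hold less often.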